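We have one bond to make and three to break, and the drawing on the board carries the labels: `O=[c:9]1[o:1][n:5][c:6]([CH2:8]c2ccoc2)[o:2]1>>O=[C:9]=[O:1].c1cc([CH2:8][N:5]=[C:6]=[O:2])co1`. C8-N5 forms; C8-C6, N5-O1 and C9-O2 break. As drawn, from left to right, this step is a loss of carbon dioxide from a dioxazolone to an isocyanate (the Lossen type).

Let us read the reactant slowly. It holds a five-membered ring, and a furan ring hangs from that ring through a methylene group. Walk round the ring with us: C9 carries the carbonyl oxygen outside the ring and is bonded to O1 and to O2. O1 is bonded to N5, N5 is bonded to C6, and C6 is bonded to O2. C6 also holds C8, the methylene carbon, and C8 holds the furan ring. In the reactant C8 and N5 share no bond; both are bonded to C6.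

On the right of the arrow stand two molecules. Carbon dioxide is built from C9, O1 and the carbonyl oxygen. The isocyanate has the chain C8, N5, C6, O2, and the furan ring stays on C8. C6-O2 rises to a double bond, and so does O1-C9: both are drawn double on the right. So C8 has to leave C6 and end up on N5, and the ring has to come apart at two places.

Two conventions go on the board now. What follows is electronic energy at B3LYP-D3(BJ)/def2-SVP in the gas phase wherever nothing else is named, with each barrier counted from the minimum at the reactant end of the path. The bond orders are of Wiberg's kind, in the IAO basis.

We start at the ring, with N5-O1 and C9-O2, and at 26% of the stretch of the path in which the bonds change the electronic energy at B3LYP-D3(BJ)/def2-SVP in the gas phase is 33.7 kcal/mol above the minimum at the reactant end of the path, with C8-N5 at 2.31 Å (bond order 0.06), C8-C6 at 1.54 Å (0.89), N5-O1 at 1.78 Å (0.57), C9-O2 at 2.00 Å (0.33). Where does the transition state lie? The transition state lies at 35% of the stretch of the path in which the bonds change. How high does the calculation put it? The saddle point presents a barrier in electronic energy above the minimum at the reactant end of the path at B3LYP-D3(BJ)/def2-SVP in the gas phase that comes to 36.5 kcal/mol. Beside it stands a barrier in electronic energy above the minimum at the reactant end of the path at ωB97M-V/def2-TZVP//B3LYP-D3(BJ)/def2-SVP in the gas phase that comes to 41.1 kcal/mol.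

How far have the four bonds of the drawing come at that point? The four forming and breaking bonds have made 44% of their change in bond order at the transition state, on average: by that measure (under 40% early, over 60% late) it is central; where it lies on the way, in per cent of the stretch, is another measure. Do the bonds change together or one after the other? Along the path C8-N5 lags behind N5-O1, and along the path C8-C6 lags behind C9-O2. Along the path the bonds change in one stage. At what point of the stretch is each of the ring bonds half changed? C9-O2 is half changed at 17% of the stretch of the path in which the bonds change, and N5-O1 is half changed at 29% of that stretch.

Now we turn to C8 and to N5, and at 99% of the stretch of the path in which the bonds change the electronic energy at B3LYP-D3(BJ)/def2-SVP in the gas phase is 17.8 kcal/mol below the minimum at the reactant end of the path, with C8-N5 at 1.53 Å (bond order 0.85), C8-C6 at 2.09 Å (0.07), N5-O1 at 2.89 Å (0.00), C9-O2 at 2.55 Å (0.01). At 99% of that stretch the path is not yet at its end: the energy there lies 25.8 kcal/mol above the minimum at the product end of the path. For the whole step we have a -43.6 kcal/mol reaction energy in electronic energy between the minima at the two ends of the path at B3LYP-D3(BJ)/def2-SVP in the gas phase.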